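Which bonds have to be made and broken in `[H]/[N:4]=[CH:5]/CO.N[CH2:1][NH2:6]>>OC[CH2:5][NH2:4].[H]/[N:6]=[CH:1]/N`? You make C5-H1 and N4-H6, and you break H1-C1 and H6-N6. This step is classed by the bonds that change in it: a carbon-hydrogen bond forms, a hydrogen-nitrogen bond forms, a carbon-hydrogen bond breaks, a hydrogen-nitrogen bond breaks, a carbon-nitrogen single bond becomes a double bond and a carbon-nitrogen double bond becomes a single bond; the other members are steps that start from two molecules, taken from a public data set and computed anew, that share this pattern. Of a structure only the changing bonds, and which of them have an atom in common, decide on membership; 9 non-hydrogen atoms is the largest member's size.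

What is the molecule on the left? It is an imine: C5 is double-bonded to N4, N4 carries one hydrogen, and C5 carries one hydrogen and a hydroxymethyl group. And the molecule beside it? That is methanediamine, with a single carbon, C1, bearing H1, a second hydrogen and two amino groups; N6 is the nitrogen of one of these groups and carries H6 and one further hydrogen. Where does each hydrogen go? H1 passes from C1 to C5, and H6 passes from N6 to N4. You can see that C1-N6 rises to a double bond and C5-N4 drops to a single bond. At the saddle point the reacting atoms form a ring of six atoms. What comes out? You get ethanolamine, in which C5 now bears the former H1 and N4 is an amino nitrogen bearing the former H6, and formamidine, in which C1 bears one hydrogen and an amino group and is double-bonded to N6.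

Gas phase, electronic energies, barriers from the separated molecules; the geometries come from B3LYP-D3(BJ)/def2-SVP. This step's barrier is 28.8 kcal/mol at B3LYP/def2-SVP and 22.5 kcal/mol at B3LYP-D3(BJ)/def2-SVP: it moves by -6.3 kcal/mol. In its class, 33 steps computed alike, the same change comes to -5.6 kcal/mol in the median and to between -6.7 kcal/mol and -4.8 kcal/mol in eight of ten: this step lies inside that span. The barrier at B3LYP-D3(BJ)/def2-SVP of a next step computed alike is estimated by its barrier at B3LYP/def2-SVP with the class's median added, give or take 1.1 kcal/mol: the sum lay that near in eight of ten or more of the steps counted. This step's own barriers, 28.8 kcal/mol at B3LYP/def2-SVP and 22.5 kcal/mol at B3LYP-D3(BJ)/def2-SVP, differ by 6.3 kcal/mol; the sum with the median, 23.2 kcal/mol, is 0.7 kcal/mol off, within the allowance. This step is itself among the 33 steps counted.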